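`c1cc2occc2c(Oc2c[cH:1][c:6](-[c:7]3[c:4]([CH3:3])ncc4nc[cH:5][n:8]43)[c:2]([NH2:9])c2)n1`

The bond C7-C6 is the part that moves, and your question is what it costs to carry its rings past each other. Here is the molecule: `c1cc2occc2c(Oc2c[cH:1][c:6](-[c:7]3[c:4]([CH3:3])ncc4nc[cH:5][n:8]43)[c:2]([NH2:9])c2)n1`.

No bond forms or breaks: this is the passage of two joined aromatic rings through one plane. Around C7-C6, C4 bears a methyl group, N8 belongs to a fused ring, C2 bears an amino group and C1 bears a hydrogen. OrbMol v2, a neural network potential, gave the structures and energies. In the flat form C4 lines up with C1, and N8 with C2. An oxygen on the benzene ring, opposite C6, leads to another fused bicycle, which takes no part in this motion.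

Before any calculation, the forecaster looked only at the drawing and read a biaryl crowded on almost every flank, with the splay of the five-membered ring softening the crowding near N8. H5 seemed to point back toward the moving bond like a peri hydrogen, while H1 looked like the only mild neighbour. At the start, the forecaster pictured the rings close to perpendicular, pushed a little off that angle by the amino hydrogens leaning toward the electron-rich face of the bicycle, or by the uneven methyl and H5 flanks. In the flat form, the methyl on C4 must squeeze past H1 while H5 squeezes past the amino group, which seemed the easier pairing because the two bulkiest groups sit on opposite flanks. Both contacts still looked severe, with the central bond stretching and the ring bonds bending outward. Some relief seemed available, since the amino nitrogen can pyramidalise and turn its lone pair toward the rather acidic H5, and the methyl can rotate to gear past H1. The forecaster therefore settled on a barrier below that of a true biaryl with methyl groups on all those flanks, with little help from regained conjugation.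

Now for what the calculation found, followed along the path. In the first minimum the twist about C7-C6 is about 80°, at the transition state 10°, in the second minimum about 80°. The torsion C4-C7-C6-C2 measures 175° at the transition state. At the transition state, where C4 meets C1, H3···H1 is down to 2.02 Å. On the edge where N8 faces C2, the closest contact at the transition state is H5···H9 at 2.02 Å. C7-C6 reads 1.50 Å at the transition state, against 1.48 Å in the first minimum and 1.48 Å in the second minimum. At the transition state the angle C7-C6-C2 comes to 130°; it is 120° in the first minimum and 120° in the second minimum.

Those are the shapes, and the price comes next. The zero is the start, the scale gas-phase electronic energy, unless said otherwise. The path costs a barrier of 30.3 kcal/mol in electronic energy, which becomes a free energy barrier of 32.6 kcal/mol (298 K, Grimme). Only one starting conformer was followed. The two minima lie 0.2 kcal/mol apart in electronic energy, too little to call one the lower. The free energy of the step comes to 0.1 kcal/mol. A second flat form, C4 beside C2, was left out.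

Last come the verdicts on the forecast. For the twist at the start the guess, 80°, equals what was computed. The potential learned from ωB97M-V/def2-TZVPD. For the barrier the guess was 16.0 kcal/mol, 14.3 kcal/mol too low.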